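`C/[N+:6]([O-:1])=[CH:7]/c1cccc(C#N)c1.[CH:3]#[CH:4]>>C[N:6]1[O:1][CH:4]=[CH:3][C@@H:7]1c1cccc(C#N)c1`

`C/[CH:7]=[N+:6](/C)[O-:1].[CH:3]#[CH:4]>>C[C@@H:7]1[N:6](C)[O:1][CH:4]=[CH:3]1`

The pair shown is made of two reactions of a single class: from left to right as drawn, a 1,3-dipolar cycloaddition of a nitrone to an alkyne each time.

One group changes between the two structures: the 3-cyanophenyl member carries a 3-cyanophenyl group on C7, and the methyl member carries a methyl group on that atom. On the left-hand side of each reaction stand two molecules. One is the nitrone, with C7 double-bonded to N6, O1 attached to N6, a positive formal charge on N6 and a negative one on O1. The other is the alkyne, with a triple bond between C3 and C4. On the right-hand side stands one molecule, a five-membered ring of N6, O1, C4, C3 and C7, and it carries no formal charges. In both members two bonds are new there: C7-C3 and O1-C4. C7-N6 drops to a single bond, and C3-C4 drops to a double bond. The group that differs sits directly on C7, an atom whose bonds change, on both sides of the arrow. On the left-hand side C7 holds it beside the double bond to N6; on the right-hand side C7 holds it as a ring carbon between N6 and C3. In the 3-cyanophenyl member the cyano group stands further off, on the benzene ring attached to C7.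

Either member's reaction energy is a difference between the separate, relaxed molecules of the two sides: right-hand side less left-hand side; the four reaction energies are electronic energies, computed at B3LYP-D3(BJ)/def2-SVP; a difference of 1.0 kcal/mol or less is too close to call; above that, the lower reaction energy is the more negative or less positive one; the same structures, those optimised in the gas phase, are used in both media. For the reaction energy in the gas phase the calculation returns -45.2 kcal/mol for the 3-cyanophenyl member and -49.4 kcal/mol for the methyl member; the difference comes to 4.2 kcal/mol, and the lower value belongs to the methyl member. In a conductor-like polarizable continuum model of toluene, -42.3 kcal/mol is computed as the reaction energy of the 3-cyanophenyl member, -46.2 kcal/mol as that of the methyl member; the difference comes to 3.9 kcal/mol, and the lower value belongs to the methyl member. On paper, the methyl member's reaction forwards and the 3-cyanophenyl member's backwards add up to an exchange, whose energy is the methyl member's reaction energy less the 3-cyanophenyl member's. Between the gas phase and the conductor-like model of toluene the shifts in reaction energy are +2.9 kcal/mol for the 3-cyanophenyl member, +3.2 kcal/mol for the methyl member: the difference goes from -4.2 kcal/mol to -3.9 kcal/mol, a change of 0.3 kcal/mol. For 301 pairs from 307 reactions of the class, the median sizes are 2.9 kcal/mol for the shift of a reaction energy and 0.2 kcal/mol for the change of a difference; in eight pairs out of ten the change stays at 0.5 kcal/mol or less; of 193 pairs with a lower member in the gas phase, that member is still the lower in the conductor-like model of toluene in 183, the other one in none, and the call is too close in 10; this pair is part of that count. If a further pair from the class is to be judged, the difference in the gas phase serves as the estimate in the conductor-like model of toluene, to within 0.5 kcal/mol eight times out of ten; in 183 of the 193 ranked pairs the lower member stays the same; one reaction energy alone shifts by 2.9 kcal/mol in the median, at least double the 0.2 kcal/mol of a difference; the counts compare one setting with the other and give no verdict on the continuum model. Held against that rule, this pair's difference changes by 0.3 kcal/mol, within the rule's 0.5 kcal/mol; the methyl member stays the lower member, in the gas phase and in the conductor-like model of toluene.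

How often such an estimate holds was counted on some computed cases of the class; for further cases it may hold less often.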